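The forecaster's first thought on seeing the structures was that the formyl carbon would walk from one carbon to its neighbour while a small ring closes in the same motion. Let me lay out the structures myself and then follow that reasoning.

The reactant is `C[CH:8]([CH:5]=O)/[C:7](N)=[CH:6]/O`. C8 carries a methyl group and the formyl carbon C5. Next to C8 stands C7, which bears the amino group. C7 is double-bonded to C6, and C6 bears the hydroxyl group. The product is `C[CH:8]1[CH:6](O)[C:7]1(N)[CH:5]=O`. Now C8, C6 and C7 make a ring of three carbons. The formyl group hangs on C7, beside the amino group.

Which bonds must change? C8-C5 breaks. C7-C5 forms. C8-C6 forms. The double bond C7-C6 drops to a single bond. I commit to that list and move on.

Now the forecast. The forecaster mistakenly reasoned that the amino group would make C7 a good receiver for the migrating formyl carbon (an enamine nitrogen in fact pushes electron density to the far carbon, here C6), and from that premise it reasoned that this push and pull should ease the shift somewhat. The forecaster thought that the reaction gives up a conjugated array for a three-membered ring with three polar groups. The product should therefore lie above the reactant, in the forecaster's view. It reasoned that several bonds changing in one motion should cost a good deal in the gas phase, and the forecaster guessed its barrier from that. The forecaster argued that a transition state on the way to a product of higher energy should look like that product. It expected the breaking bond from C8 to the formyl carbon to be stretched already. It expected the closing bond from C8 to the far alkene carbon to be on its way to its final length. The forecaster concluded that the transition state would be late.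

Now the calculation, one item at a time. I start with geometry. How long is the ring-closing bond at the saddle point? The optimised structure has C8-C6 measuring 2.19 Å at the transition state. On this distance, the forecast of 1.95 Å for C8-C6 came out 0.24 Å too short. For reference, the finished ring shows C8-C6 measuring 1.50 Å at the product end of the path.

Next, the bond that has to go. I take its starting value, and the reactant minimum has C8-C5 measuring 1.53 Å at the reactant end of the path. The saddle point shows C8-C5 measuring 1.51 Å at the transition state. The forecast of 2.10 Å for C8-C5 came out 0.59 Å too long.

What about the bond that receives the formyl carbon? In the computed structure I find C7-C5 measuring 1.71 Å. The reacting atoms C8, C5, C7 and C6 form a ring of four atoms at this point.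

The vibration along the path comes next. The saddle point has a single imaginary frequency of 382i cm-1. In that motion, of the stretching of the three forming and breaking bonds in the imaginary mode, C8-C6 makes up 47%, and of the stretching of the three forming and breaking bonds in the imaginary mode, C8-C5 makes up 7%.

Lengths are one gauge. Bond orders are another, and I need a convention: charges are IAO charges and bond orders are Wiberg bond orders in the IAO basis, at B3LYP-D3(BJ)/def2-SVP. For the breaking bond, C8-C5 stands at 2% of its change in bond order at the transition state. For the ring closure, C8-C6 stands at 38% of its change in bond order. For the formyl acceptor bond, C7-C5 stands at 63% of its change in bond order. The old double bond appears as C7-C6 with a bond order of 1.34. Over the whole set, the three forming and breaking bonds have made 34% of their change in bond order on average. Where does that put the saddle point along the path? The blind forecast that the transition state would be late does not hold: the saddle point is early.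

The sequence is worth a line. Along the path C7-C5 changes before C8-C5, and along the path C8-C6 changes before C8-C5.

Last, the energies. I fix the convention: unless something else is named, an energy here is an electronic energy at ωB97M-V/def2-TZVP on geometries from B3LYP-D3(BJ)/def2-SVP in the gas phase, and a barrier is counted from the minimum at the reactant end of the path. I take the two ends of the path and find a reaction energy in electronic energy between the minima at the two ends of the path at ωB97M-V/def2-TZVP//B3LYP-D3(BJ)/def2-SVP in the gas phase that comes to 12.2 kcal/mol. How high is the climb to the saddle point? The calculation gives a 63.7 kcal/mol barrier in electronic energy above the minimum at the reactant end of the path at ωB97M-V/def2-TZVP//B3LYP-D3(BJ)/def2-SVP in the gas phase. As for the height, the blind forecast of 48.0 kcal/mol for the barrier in electronic energy above the minimum at the reactant end of the path at ωB97M-V/def2-TZVP//B3LYP-D3(BJ)/def2-SVP in the gas phase came out 15.7 kcal/mol too low.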